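In acetaldehyde, `C[CH:5]=O`, the reacting carbon C5 carries a methyl group, a carbonyl oxygen that takes no part in the bond changes, and the hydrogen H5. In carbamic acid, `N[C:3](O)=[O:6]`, the carbon C3 carries an amino group, a hydroxyl group and the doubly bonded oxygen O6. The product `C[C:5](=O)[O:6][C@H:3](N)O` is an acetate ester. O6 now bridges C5 and C3, and C3 has become a saturated carbon bearing the former H5, the amino group, the hydroxyl group and O6. Read off the drawings, H5-C3 forms, C5-O6 forms, C5-H5 breaks, and C3-O6 drops to a single bond. The reacting atoms C5, H5, C3 and O6 form a ring of four atoms at the transition state.

What would one anticipate from the structures alone? The forecaster reasoned that the amino and hydroxyl groups feed electron density into the carbonyl group of the carbamic acid, so that C3 should be a poor acceptor of hydride, and mistakenly took this to make O6 an indifferent nucleophile, whereas such donation makes O6 more nucleophilic. The forecaster argued that the methyl group should help H5 leave as hydride, while C5 would also have to accept O6, and it thought that these two demands compete. With neither acid nor metal at hand to polarise either carbonyl group, a high barrier was expected. On the sequence, the forecaster reasoned that attachment of O6 to C5 should make C3 more cationic, so that the carbon-oxygen contact would develop ahead of the hydrogen transfer. The forecaster pictured the hydrogen shared between the two carbons at a transition state that should lie midway. From the staggering it inferred that the path would show two recognisable stages, oxygen addition and then hydride shift.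

Two conventions are needed for following the path. For the energies, unless something else is named, an energy here is an electronic energy at B3LYP-D3(BJ)/def2-SVP in the gas phase, and a barrier is counted from the complex of the two partners. For the bonding, the bond orders are of Wiberg's kind, in the IAO basis and the charges are IAO charges.

The place to look on the reactant side of the summit is the four-atom ring itself, at the oxygen contact and at the hydrogen on C5: 27% into the stretch of the path in which the bonds change, the electronic energy at B3LYP-D3(BJ)/def2-SVP in the gas phase stands at 45.5 kcal/mol above the complex of the two partners; H5-C3 is 1.88 Å long (bond order 0.04), C5-O6 is 1.75 Å long (0.36), C5-H5 is 1.16 Å long (0.81). The summit of the profile corresponds to a barrier of 63.5 kcal/mol in electronic energy above the complex of the two partners at B3LYP-D3(BJ)/def2-SVP in the gas phase. A single-point refinement on the same geometry yields a barrier of 63.6 kcal/mol in electronic energy above the complex of the two partners at ωB97M-V/def2-TZVP//B3LYP-D3(BJ)/def2-SVP in the gas phase. On the height, the blind forecast of 42.0 kcal/mol for the barrier in electronic energy above the complex of the two partners at B3LYP-D3(BJ)/def2-SVP in the gas phase was 21.5 kcal/mol too low.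

Where the summit lies is the next question: the blind forecast that the transition state would be central holds: judged by how far the bond changes have come, the transition state is central. The forecast that C5-O6 would change before C5-H5 along the path has the numbers leaning in its favour: on the reactant side of the summit they put C5-O6 ahead, though not by enough on every measure for a firm call. Regarding the form of the profile, the forecast that the path would run in two stages does not hold: the path has a single stage.

What remains is the product end, where attention goes to the ester linkage and to the hydrogen now on C3: 98% into the stretch of the path in which the bonds change, the electronic energy at B3LYP-D3(BJ)/def2-SVP in the gas phase stands at 29.7 kcal/mol above the complex of the two partners; H5-C3 is 1.12 Å long (bond order 0.89), C5-O6 is 1.38 Å long (0.96), C5-H5 is 2.10 Å long (0.01).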